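`Cl[c:4]1o[cH:2][cH:3][cH:7]1.O=C[C:5](Br)=[CH2:8]>>O=C[C@:5]1(Br)[C@H:2]2O[C@:4](Cl)([CH:7]=[CH:3]2)[CH2:8]1`

`CC[c:4]1o[cH:2][cH:3][cH:7]1.O=C[C:5](Br)=[CH2:8]>>CC[C@@:4]12O[C@@H:2]([CH:3]=[CH:7]1)[C@@:5](Br)(C=O)[CH2:8]2`

The two reactions shown share their class: either one, taken from left to right as drawn, is a Diels-Alder reaction.

Both members start from the same open-chain partner, a three-carbon molecule in which C5 carries a bromine atom and a formyl group and is double-bonded to the methylene end C8. Facing it on the left-hand side of each reaction is a five-membered ring of four carbons and one oxygen, with double bonds at C4-C7 and C3-C2 and the oxygen joining C2 to C4. The right-hand side of each reaction is one bicyclic molecule. Two bonds form, C4-C8 and C2-C5, and they close a six-membered carbon ring running through C4, C7, C3, C2, C5 and C8, with the oxygen as a bridge between C2 and C4. C4-C7, C3-C2 and C8-C5 each drop to a single bond, and C7-C3 rises to a double bond. The one group that differs stands on C4: a chlorine atom in the chloro member, an ethyl group in the ethyl member. On both sides it sits directly on an atom whose bonds change: on the left-hand side a ring carbon next to the oxygen, on the right-hand side a bridgehead bonded to the oxygen, C7 and C8.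

The reaction energies compared come from the single level B3LYP-D3(BJ)/def2-SVP, for the gas phase; structures are not part of the comparison: reactants and products are those of B3LYP-D3(BJ)/def2-SVP, and so are the harmonic frequencies; a reaction energy is, for both members, the difference between the separate, relaxed molecules of the two sides, left-hand side subtracted from right-hand side; reaction energies are ranked with their signs, the more negative being the lower, and not ranked at 1.0 kcal/mol or less apart; in the free energies the temperature is 298.15 K and each molecule is an ideal gas at 1 atm; where two molecules become one, the free motion of two is traded for vibration in one, and the entropy so lost puts the reaction energy in free energy above the electronic one.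

Taken in electronic energy, the reaction energy is -11.3 kcal/mol in the chloro member's case and -9.9 kcal/mol in the ethyl member's: the chloro member is lower in reaction energy by 1.4 kcal/mol.

The chloro member has a reaction energy of 5.6 kcal/mol in free energy, the ethyl member one of 7.5 kcal/mol: the chloro member is lower in reaction energy by 1.9 kcal/mol.

On paper, the ethyl member's reaction forwards and the chloro member's backwards add up to an exchange, whose energy is the ethyl member's reaction energy less the chloro member's.

On going from electronic energy to free energy the reaction energy of the chloro member shifts by +16.9 kcal/mol, the one of the ethyl member by +17.4 kcal/mol; with its sign, the difference is +1.4 kcal/mol before and +1.9 kcal/mol after the change, 0.5 kcal/mol apart.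

Within the class (3,577 counted pairs from 3,821 reactions), signs aside, the median is 18.9 kcal/mol for a reaction energy's shift and 0.4 kcal/mol for a difference's change, and 0.8 kcal/mol bounds the change in eight pairs out of ten; a lower member can be named in electronic energy in 2,301 pairs: in free energy the same member is lower in 2,071, the other in none, and the call is too close in 230; this pair was itself counted.

If a further pair from the class is to be judged, estimate the difference in free energy by the one in electronic energy; eight times out of ten the two lie within 0.8 kcal/mol; of the 2,301 ranked pairs the ranking survives in 2,071; for a single reaction energy the median shift is 18.9 kcal/mol, two times the difference's 0.4 kcal/mol or more; the counts compare one setting with the other and give no verdict on the harmonic treatment.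

This pair: a change of 0.5 kcal/mol in the difference, within the 0.8 kcal/mol that covers eight pairs in ten; the ranking is the same both times: the chloro member lies lower in electronic energy and in free energy.

How often such an estimate holds was counted on some computed cases of the class; for further cases it may hold less often.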